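What can be read off the drawing before any number is asked for? The reactant `C=N[C:1]1=[N:3][C:6](=O)[CH2:5]O1` is a five-membered ring. C1 carries an exocyclic methyleneamino group, the ring oxygen and a double bond to N3. N3 is joined to the carbonyl carbon C6, and C6 to the methylene carbon C5, which leads back to the ring oxygen. In the product `C=N[C:1]1([N:3]=[C:6]=O)O[CH2:5]1` C1 sits in a three-membered ring with the oxygen and C5, and N3 and C6 hang from C1 as an isocyanate group. So C5-C1 forms and C5-C6 breaks. C6-N3 rises to a double bond and C1-N3 drops to a single bond. At the transition state the reacting atoms form a ring of four atoms.

What would one expect from this alone? The forecaster reasoned that the reactant is a conjugated ring and that the product gives this up for a small ring on a quaternary carbon. It thought the isocyanate group would repay too little of that cost, so the product should lie above the reactant and the transition state should be late. The forecaster mistook C5, which in fact bears a lone-pair donor in the ring oxygen, for a plain methylene carbon with no stabilising group; it argued that such a carbon would have to swing through a bridged arrangement between C6 and C1, and it expected a costly climb for that reason. It reasoned that C5 could come within bonding distance of C1 only once it had detached from C6, so C5-C6 should change before C5-C1. The forecaster pictured all of this as one stage through one transition state, and it expected no plateau on the way.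

Before any number can be weighed, its meaning has to be fixed. On the energies: energies are given in electronic energy at B3LYP-D3(BJ)/def2-SVP in the gas phase, unless something else is named, and a barrier is counted from the minimum at the reactant end of the path. On the bonds: by bond order is meant the Wiberg bond order in the IAO basis, by charge the IAO charge.

Where do C5, C1 and C6 stand at the start of the stretch, and what has been paid there? In the calculation, 2% into the stretch of the path in which the bonds change, the electronic energy at B3LYP-D3(BJ)/def2-SVP in the gas phase stands at 36.9 kcal/mol above the minimum at the reactant end of the path; C5-C1 is 2.09 Å long (bond order 0.02), C5-C6 is 1.72 Å long (0.84).

The next thing to know is where the top of the path lies. The transition state lies at 63% of the stretch of the path in which the bonds change. What do the two bonds at C5 look like at that place? There, 63% into the stretch of the path in which the bonds change, the electronic energy at B3LYP-D3(BJ)/def2-SVP in the gas phase stands at 79.7 kcal/mol above the minimum at the reactant end of the path; C5-C1 is 1.84 Å long (bond order 0.42), C5-C6 is 2.14 Å long (0.30).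

Which of the two bonds is further on at the top? The computed bond orders say that at the transition state, C5-C6 is further along than C5-C1. As to the sequence along the whole path, the blind forecast that C5-C6 would change before C5-C1 along the path has the numbers leaning in its favour: they put C5-C6 ahead, though not by enough on every measure for a firm call.

How high is the climb, then? The path's own level yields a barrier of 79.7 kcal/mol in electronic energy above the minimum at the reactant end of the path at B3LYP-D3(BJ)/def2-SVP in the gas phase. Does a second level move it? On the same geometries the calculation finds a barrier of 80.6 kcal/mol in electronic energy above the minimum at the reactant end of the path at ωB97M-V/def2-TZVP//B3LYP-D3(BJ)/def2-SVP in the gas phase. Against that height, the blind forecast of 47.0 kcal/mol for the barrier in electronic energy above the minimum at the reactant end of the path at B3LYP-D3(BJ)/def2-SVP in the gas phase was 32.7 kcal/mol too low.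

Two questions remain, the place of the transition state and the shape of the path. On the place, the blind forecast that the transition state would be late does not hold: judged by how far the bond changes have come, the transition state is central. The forecast that the path would run in one stage holds: the path runs in one stage.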